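The structures come first: `Cc1onc(c1/[CH:3]=[N:7]\c1ccc(cc1)F)-c1ccc(cc1)Cl.[C@H]1(CCC[N:5]1/[CH:2]=[CH:8]\C)[C:9](=O)[OH:11]>>Fc1ccc([NH:7][C@@H:3]([C@H:8](/[CH:2]=[N+:5]2\CCC[C@H]2[C:9](=O)[O-:11])C)c2c(onc2-c2ccc(Cl)cc2)C)cc1`

The forecaster reasoned that in the gas phase charge separation should be costly. It concluded that the acid proton would have to move as the carbon-carbon bond formed. What, then, has to be known? Three things: how close C3 and C8 come, where H11 sits, and how high the barrier stands.

On the first question, the forecaster expected a fairly short distance between C3 and C8 in the transition structure, since acid assistance should let the bond form before full charge had developed. On the second, the forecaster judged that the imine nitrogen would be the stronger base in the gas phase, which is wrong for the unreacted imine, a much weaker base there than a carboxylate. It reasoned that the charged product form would be poorly stabilised. It expected the proton to be substantially transferred but shared. On the third, the forecaster reasoned that the acid would be bound to the imine in the paired partners, which should ease the electronic climb. It expected a small entropic penalty from tightening the cyclic arrangement.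

What can be read off the drawings alone? In the reactants C3 and N7 share a double bond, and H11 sits on O11 of the carboxylic acid. In the product, two bonds have formed, C3-C8 and N7-H11, and H11-O11 has broken. There C3-N7 and C2-C8 are single bonds, N5-C2 is a double bond, N5 carries a positive charge and the carboxylate carries a negative one.

The step is an addition of a proline enamine to an imine.

The neural network potential OrbMol v2 produced the energies and structures.

The zero is the complex of both partners, with gas-phase free energy (298 K, 1 atm, low modes after Grimme).

Begin with the new carbon-carbon bond. The product has C3-C8 of length 1.55 Å at the path's end, and the saddle point has a C3-C8 separation of 2.13 Å in the transition state.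

The guess of 2.05 Å for C3-C8 proved 0.08 Å too short.

A distance alone leaves open how much bonding stands behind it. Wiberg bond orders were taken from GFN2-xTB. The saddle point shows a C3-C8 bond order of 0.38 in the transition state, beside a C2-C8 bond order of 1.35 and an N5-C2 bond order of 1.44. The imine bond there comes with a C3-N7 bond order of 1.34.

Next, the proton: which atom holds it at the transition state? On the oxygen side, the reactant has H11-O11 at 1.00 Å at the reactant end, and the saddle point has H11-O11 of length 1.64 Å at the saddle point. On the nitrogen side, the product has N7-H11 at 1.02 Å at the end of the path, and the saddle point has N7-H11 of length 1.05 Å in the transition structure.

The guess of 1.20 Å for N7-H11 was 0.15 Å too long.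

The bond orders at the transition state put numbers on the same question: it has an H11-O11 bond order of 0.09 and an N7-H11 bond order of 0.81. The carboxyl group there shows an O11-C9 bond order of 1.43.

That leaves the energy. For the step as a whole the computation finds a reaction energy that comes to 3.9 kcal/mol from one end of the path to the other. And how high is the climb? This step carries a 25.9 kcal/mol barrier. One arrangement and conformer of the partners was followed, and a lower one may exist.

The blind forecast of 14.0 kcal/mol for the barrier lay 11.9 kcal/mol too low. The potential aims to copy ωB97M-V/def2-TZVPD. The energy of the saddle point was lowered by three tenths of a kcal/mol, to match DFT on like steps.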